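`O[C@@H:7]1[CH:4]=[CH:8][CH2:5][CH2:9][CH2:2]1`

Two bonds have to go: C7-C2 breaks and C9-C5 breaks. That is my starting point. I read the rest off the drawing.

The reactant is `O[C@@H:7]1[CH:4]=[CH:8][CH2:5][CH2:9][CH2:2]1`. It is a six-membered carbon ring with a hydroxyl group on C7. Going round, C7 is joined to C4, C4 to C8, C8 to C5, C5 to C9, C9 to C2, and C2 to C7 again. The one double bond of the ring is C8-C4.

Now I cut. With both cuts made, the C2 and C9 pair leaves as a fragment of its own. C2-C9 rises to a double bond. That fragment is `C=C`.

What remains is a chain of four carbons, C7, C4, C8, C5. C7-C4 rises to a double bond. C8-C4 drops to a single bond. C5-C8 rises to a double bond. The hydroxyl group stays on C7. That chain is `C=C/C=C/O`. Nothing forms between the fragments; the ring simply opens into two molecules.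

At the saddle point the reacting atoms form a ring of six atoms. I commit to that shape and move on.

Now I need an energy, and the bookkeeping comes with it. Here energies are given in electronic energy at B3LYP-D3(BJ)/def2-SVP in the gas phase, unless something else is named, and a barrier is counted from the minimum at the reactant end of the path. The saddle point and the minima on both sides were optimised at B3LYP-D3(BJ)/def2-SVP. The other levels are single points on those geometries.

How high is the barrier at the geometry's own level? How does the number differ at the other levels? What does the reaction energy come to at each?

I start with the geometry's own level. The calculation finds a 59.4 kcal/mol barrier in electronic energy above the minimum at the reactant end of the path at B3LYP-D3(BJ)/def2-SVP in the gas phase. Beside it stands a reaction energy in electronic energy between the minima at the two ends of the path at B3LYP-D3(BJ)/def2-SVP in the gas phase that comes to 41.6 kcal/mol.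

Next, the neighbouring name. The single points there yield a 60.6 kcal/mol barrier in electronic energy above the minimum at the reactant end of the path at B3LYP/def2-SVP//B3LYP-D3(BJ)/def2-SVP in the gas phase. As for the shift, set against B3LYP-D3(BJ)/def2-SVP, B3LYP/def2-SVP//B3LYP-D3(BJ)/def2-SVP raises the barrier, counted from the minimum at the reactant end of the path, by 1.2 kcal/mol, both in electronic energy in the gas phase. For the two ends of the path I get a reaction energy in electronic energy between the minima at the two ends of the path at B3LYP/def2-SVP//B3LYP-D3(BJ)/def2-SVP in the gas phase that comes to 39.0 kcal/mol.

Then the remaining name. Here the computed result is a 64.0 kcal/mol barrier in electronic energy above the minimum at the reactant end of the path at M06-2X/def2-TZVP//B3LYP-D3(BJ)/def2-SVP in the gas phase. With it comes a reaction energy in electronic energy between the minima at the two ends of the path at M06-2X/def2-TZVP//B3LYP-D3(BJ)/def2-SVP in the gas phase that comes to 43.2 kcal/mol. And for the shift, set against B3LYP-D3(BJ)/def2-SVP, M06-2X/def2-TZVP//B3LYP-D3(BJ)/def2-SVP raises the barrier, counted from the minimum at the reactant end of the path, by 4.6 kcal/mol, both in electronic energy in the gas phase.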